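`CC(=O)[C:3]#[N+:1][O-:2].C/[CH:8]=[CH:7]/[N+](=O)[O-]`

Five atoms carry everything that happens here: C3, N1 and O2 of one partner, C7 and C8 of the other. At the transition state these five close into a ring, and it pays to know what each brings before asking anything of the energies.

The three-atom partner is `CC(=O)[C:3]#[N+:1][O-:2]`. C3 bears an acetyl group and is drawn with a triple bond to N1, which carries a formal positive charge; O2, at the end, carries the formal negative charge. The two-atom partner is `C/[CH:8]=[CH:7]/[N+](=O)[O-]`. C7 bears the nitro group, C8 a methyl group, and the two are drawn with a double bond. The product is `CC(=O)[C:3]1=[N:1][O:2][C@H:8](C)[C@H:7]1[N+](=O)[O-]`, a ring of five atoms as drawn.

Comparing the drawings gives the bonds that change. C3-C7 forms, and O2-C8 forms. C3-N1 drops to a double bond. C7-C8 drops to a single bond. That is all the drawings can tell.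

What remains open? How high is the climb? Where on the path does the top lie? How far have the two new bonds come there? Does the path pause anywhere between the two ends?

Before any number can be read, its terms have to be fixed. For what comes below, by bond order is meant the Wiberg bond order in the IAO basis. Likewise, energies are given in electronic energy at B3LYP-D3(BJ)/def2-SVP in the gas phase, unless something else is named, and a barrier is counted from the complex of the two partners.

The question of a pause comes up front, and the calculation finds that the path runs in one stage. There is then a single top to locate, and the transition state lies at 39% of the stretch of the path in which the bonds change.

What do the two pairs of atoms that must join look like at that place, C3 facing C7 and O2 facing C8? Their distances and bond orders are the things to inspect, and 39% into the stretch of the path in which the bonds change, the electronic energy at B3LYP-D3(BJ)/def2-SVP in the gas phase stands at 16.5 kcal/mol above the complex of the two partners; C3-C7 is 2.23 Å long (bond order 0.29), O2-C8 is 2.20 Å long (0.26). Which of the two new bonds has come further there? By the computed bond orders, at the transition state, C3-C7 and O2-C8 are about equally far along. And how does this top stand when set against the whole course of the bond changes? Here judged by how far the bond changes have come, the transition state is early.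

Now the height itself. The path has a barrier of 16.5 kcal/mol in electronic energy above the complex of the two partners at B3LYP-D3(BJ)/def2-SVP in the gas phase. A sceptic asks for a second opinion on the same geometries, and the second level returns a barrier of 18.9 kcal/mol in electronic energy above the complex of the two partners at ωB97M-V/def2-TZVP//B3LYP-D3(BJ)/def2-SVP in the gas phase.

One thing is left to check, at the product end of the stretch in which the bonds change: the same two contacts, and where the energy stands. At that end, 100% into the stretch of the path in which the bonds change, the electronic energy at B3LYP-D3(BJ)/def2-SVP in the gas phase stands at 23.4 kcal/mol below the complex of the two partners; C3-C7 is 1.59 Å long (bond order 0.95), O2-C8 is 1.58 Å long (0.83).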